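Which bonds have to be made and which broken, among the labelled atoms, in `C[Si](C)(C)[C-:8]([CH:7]=[CH2:9])[N+:2]#[C:1]C>>C[Si](C)(C)[C:8]1=[CH:7][CH2:9][C:1](C)=[N:2]1`?

The step drawn here, read from left to right, is a 1,5-electrocyclisation of a C-vinyl nitrile ylide.

One bond has to be made, and that is C1-C9. None has to be broken: every pair of atoms joined on the left side of the drawing is still joined on the right side.

What is the molecule on the left? The reactant `[CH2:9]=[CH:7][C-:8]([N+:2]#[C:1]C)[Si](C)(C)C` is an open chain with two formal charges, negative at C8 and positive at N2. The two atoms that have to meet, C1 and C9, are the two ends of that chain.

What sits at those two ends? C1 carries a methyl group and C9 is a methylene end with two hydrogens. The negatively charged C8 carries a trimethylsilyl group.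

Which of the drawn bonds differ between the two sides? C1-N2 is triple on the left and double on the right. C7-C9 drops to a single bond. C8-C7 rises to a double bond.

What is the molecule on the right? The product `CC1=NC([Si](C)(C)C)=CC1` is a neutral five-membered ring with one nitrogen atom and two double bonds in the ring.

In this class one molecule becomes another; energies, geometries and harmonic frequencies alike come from B3LYP-D3(BJ)/def2-SVP, gas phase; both reaction energies are taken between the reactant and the product, each at its lowest located minimum, the reactant side's energy being taken off the product side's.

This step's reaction energy is -38.9 kcal/mol in electronic energy and -37.3 kcal/mol with zero-point energy: a correction of +1.6 kcal/mol.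

The correction is a change in zero-point energy, the energy that every vibration keeps even at absolute zero: as many molecules leave as entered, and what changes is how stiff the vibrations are.

Class aside, over 14,077 computed steps in which one molecule becomes another, none larger than 26 non-hydrogen atoms, the median of the corrections is 0.0 kcal/mol and four in five fall between -0.9 kcal/mol and +1.8 kcal/mol; where no class is known, nothing is added to the electronic reaction energy; keep a margin of 1.8 kcal/mol.

Among 99 counted steps of this class the median correction is +1.9 kcal/mol; +1.6 kcal/mol to +2.1 kcal/mol holds four in five; this step lies at the lower end of that range.

To estimate the reaction energy with zero-point energy of a further step of this class, add 1.9 kcal/mol to its electronic reaction energy and allow 0.3 kcal/mol, that range's farthest reach from its median; it is the correction's spread that the margin measures: how accurate the reaction energy is at this level is another matter.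

Worked on this step, the rule by the count of molecules keeps -38.9 kcal/mol; computed: -37.3 kcal/mol; 1.6 kcal/mol apart, inside the count's margin of 1.8 kcal/mol.

With the class known, -38.9 kcal/mol plus 1.9 kcal/mol comes to -37.0 kcal/mol, which leaves 0.3 kcal/mol to the computed -37.3 kcal/mol, inside the class's margin of 0.3 kcal/mol; the nearer estimate is the class's. With the geometries unchanged, a better level, ωB97M-V/def2-TZVP, gives this step an electronic reaction energy of -49.0 kcal/mol.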